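`C[N:7](N)[CH:5](C)[CH:9](N)[OH:4]`

What happens to the barrier of this step when the energy is recomputed on the same geometries, and what should I allow for on a next step of its kind?

Start with the drawing, in which C9 bears a hydroxyl group through O4 and an amino group, and its neighbour C5 bears a methyl group and N7: `C[N:7](N)[CH:5](C)[CH:9](N)[OH:4]>>C[N:7](N)[CH:9](N)[CH:5](C)[OH:4]`. Sorted by what happens to the bonds, this step stands with steps that start from one molecule, from two public data sets, recomputed alike, in which likewise a carbon-nitrogen bond forms, a carbon-oxygen bond forms, a carbon-nitrogen bond breaks and a carbon-oxygen bond breaks. The sorting looks at the changing bonds and at which of them share an atom, at nothing beyond in the molecule; the members hold up to 10 non-hydrogen atoms.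

The reactant is an open chain of three carbons, with one hydrogen on each of C5 and C9. Beyond its bond to C5, N7 carries a methyl group and an amino group, so the molecule holds a nitrogen-nitrogen bond. Four bonds change, each of them at C5 or C9. C5-N7 breaks and C9-O4 breaks, while C9-N7 forms and C5-O4 forms. At the saddle point the reacting atoms form a ring of four atoms: C5, N7, C9 and O4. The product is again an open chain, and its new bonds place O4 on C5 and N7 on C9. C5 now bears the methyl group and the hydroxyl group, and C9 now bears two nitrogens, its amino group and N7.

On geometries from B3LYP-D3(BJ)/def2-SVP throughout: electronic energies in the gas phase, with barriers from the minimum at the reactant end of the path. This step's barrier reads 85.3 kcal/mol at B3LYP-D3(BJ)/def2-SVP and 90.7 kcal/mol at ωB97M-V/def2-TZVP, a move by +5.4 kcal/mol. For that change the class's median is +1.4 kcal/mol over 107 steps computed alike; eight of ten lie between -1.9 kcal/mol and +6.9 kcal/mol; this step lies inside that span. The class's median move, +1.4 kcal/mol, is smaller than the allowance, so it is the allowance that counts; what carries over to a next step computed alike is the barrier at B3LYP-D3(BJ)/def2-SVP plus the class's median, with an allowance of 5.5 kcal/mol, as an estimate of the barrier at ωB97M-V/def2-TZVP: of the steps counted, eight of ten or more bear that out. This step's own barriers, 85.3 kcal/mol at B3LYP-D3(BJ)/def2-SVP and 90.7 kcal/mol at ωB97M-V/def2-TZVP, differ by 5.4 kcal/mol; once the median is added the distance is 4.0 kcal/mol (the sum: 86.7 kcal/mol): within the allowance. The 107 steps counted include this step.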